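`NC(=O)[CH:5]=[CH2:3].COc1ccc([C:7](=[O:1])[O:6][OH:4])cc1>>NC(=O)[C@H:5]1[CH2:3][O:4]1.COc1ccc([C:7]([OH:1])=[O:6])cc1` and `[CH2:3]=[CH2:5].COc1ccc([C:7](=[O:1])[O:6][OH:4])cc1>>[CH2:3]1[CH2:5][O:4]1.COc1ccc([C:7]([OH:1])=[O:6])cc1`.

Taken from left to right as drawn, the one reaction is an epoxidation of an alkene by a peracid (the Prilezhaev reaction) and so is the other.

The single change: the carbamoyl member has a carbamoyl group on C5 where the hydrogen member has a hydrogen. On the left-hand side of each reaction stand an alkene, with its double bond between C3 and C5, and the same aryl peracid, whose C7 carries a doubly bonded O1 and a singly bonded O6, with O6 joined to O4 and O4 joined to H4. On the right-hand side stand an epoxide and the aryl carboxylic acid. The epoxide is a three-membered ring of C3, C5 and O4. In the acid, the former H4 sits on O1, and O6 is the doubly bonded oxygen on C7.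

Three bonds are new on the right-hand side: C3-O4, C5-O4 and H4-O1. Two are gone: O4-H4 and O4-O6. C3-C5 drops to a single bond, O6-C7 rises to a double bond, and C7-O1 drops to a single bond.

In the carbamoyl member, the carbonyl carbon of the carbamoyl group is bonded directly to C5, an atom whose bonds change, and it stays there on both sides: on the alkene at the left, on the ring at the right. On the right-hand side the group stands one atom away from C3 and from O4. The hydrogen member has its hydrogen at that position on C5 on both sides.

A reaction energy is, for both members, the difference between the separate, relaxed molecules of the two sides, left-hand side subtracted from right-hand side; what is compared throughout is the electronic reaction energy at B3LYP-D3(BJ)/def2-SVP; lower means more negative or less positive, and a lower member is named only where the two differ by more than 1.0 kcal/mol; structures are not part of the comparison: reactants and products are the gas-phase ones in both media.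

The carbamoyl member's reaction energy in the gas phase amounts to -48.5 kcal/mol, the hydrogen member's to -46.5 kcal/mol; the difference comes to 2.0 kcal/mol, and the lower value belongs to the carbamoyl member.

The reaction energies in a conductor-like polarizable continuum model of toluene are -49.1 kcal/mol (the carbamoyl member) and -48.2 kcal/mol (the hydrogen member): too close to call, the difference being 0.9 kcal/mol.

The hydrogen member's reaction energy less the carbamoyl member's equals the energy of an exchange on paper, in which the hydrogen member's reaction runs forwards and the carbamoyl member's backwards.

Between the gas phase and the conductor-like model of toluene the shifts in reaction energy are -0.6 kcal/mol for the carbamoyl member, -1.7 kcal/mol for the hydrogen member; the difference reads +2.0 kcal/mol in the gas phase and +0.9 kcal/mol in the conductor-like model of toluene and so changes by 1.1 kcal/mol.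

For 570 pairs from 412 reactions of the class, a pair's difference changes by a median of 0.2 kcal/mol, against 1.5 kcal/mol for a reaction energy alone, both as sizes; in eight pairs out of ten the change is 0.5 kcal/mol or less; a lower member is named in the gas phase in 314 pairs; in the conductor-like model of toluene that member stays lower in 302, gives way in none, and the call is too close in 12; this pair is part of that count.

If the pair is a new one of this class, take the difference as it stands in the gas phase and use that value in the conductor-like model of toluene: eight pairs out of ten stay within 0.5 kcal/mol; the lower member stays the lower in 302 of 314 pairs that can be ranked; the 0.2 kcal/mol of a difference compares with 1.5 kcal/mol for a reaction energy on its own: at least double; what is measured is the change of medium, not the error of the continuum model.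

In this pair the difference changes by 1.1 kcal/mol, outside the rule's 0.5 kcal/mol; the ranking that can be given in the gas phase, with the carbamoyl member lower, is too close to call in the conductor-like model of toluene.

How often such an estimate holds was counted on some computed cases of the class; for further cases it may hold less often.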